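`N/[CH:3]=[C:2](\N)C[C:5](=O)[OH:7]`

The reactant `N/[CH:3]=[C:2](\N)C[C:5](O)=[O:6]` is an alkene whose two carbons, C2 and C3, each bear an amino group. C2 also carries a methylene group that ties it to the carboxyl carbon C5. C5 has two oxygen atoms: the doubly bonded O6 and the hydroxyl oxygen O7, as labelled in `N/[CH:3]=[C:2](\N)C[C:5](=O)[OH:7]`.

Two channels are drawn from this one structure. In channel 1, `N/[CH:3]=[C:2](\N)C[C:5](O)=[O:6]>>N[CH:3]1[O:6][C:5]2(O)C[C:2]21N`, C5-C2 forms and C3-O6 forms. The product `N[CH:3]1[O:6][C:5]2(O)C[C:2]12N` has a three-membered carbon ring fused to a four-membered ring that contains the oxygen, with the hydroxyl group kept on C5. In channel 2, `N/[CH:3]=[C:2](\N)C[C:5](=O)[OH:7]>>N[C@@H:3]([OH:7])[C@@:2]1(N)C[C:5]1=O`, C5-C2 forms again, C3-O7 forms and C5-O7 breaks. The product `N[C@@H](O)[C@@]1(N)CC1=O` is a three-membered ring ketone with a side chain on which the amino and hydroxyl groups share one carbon. In each channel the reacting atoms form a ring of four atoms at the transition state.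

From the structures alone, the forecaster reasoned that the amino groups would make the alkene carbons rich in electrons, so that the bond from C2 to the carboxyl carbon should be the easy part of either channel. For channel 1 the forecaster argued that only pi bonds would be spent, and that the amino group on C3 should stabilise positive charge building there. For channel 2 the forecaster expected a further price for cutting a carbon-oxygen single bond, for swinging the hydroxyl group over a four-centre arrangement, and for closing a ring with a trigonal carbon. The forecaster judged that channel 1 would have the lower barrier by a moderate margin.

A word on conventions: unless something else is named, an energy here is an electronic energy at B3LYP-D3/TZVP in the gas phase, and a barrier is counted from the reactant as the data set optimised it on its own. The energies are the RGD1 data set's own, at B3LYP-D3/TZVP; the set assigned each saddle point to its reaction with a trained classifier and reports no path followed from any of them at a DFT level; bond orders and charges are ours, at B3LYP-D3(BJ)/def2-SVP on the data set's geometries. On which barrier stands where, the blind forecast that channel 1 would have the lower barrier holds: the barrier in electronic energy at B3LYP-D3/TZVP in the gas phase (above the reactant as the data set optimised it on its own) on channel 2, 72.6 kcal/mol, is higher than that on channel 1, 64.8 kcal/mol. The blind forecast of 6.0 kcal/mol for the gap by which channel 1 would lie below the other, both barriers taken in electronic energy at B3LYP-D3/TZVP in the gas phase (above the reactant as the data set optimised it on its own), came out 1.8 kcal/mol too small, which counts as a hit.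

The geometry of each saddle point comes next. The optimised structure for channel 1 has lengths of 1.57 Å for C5-C2 and 2.05 Å for C3-O6 at the transition state of channel 1. That of channel 2 has lengths of 1.55 Å for C5-C2 and 1.91 Å for C3-O7 and 1.81 Å for C5-O7 at the transition state of channel 2. For the bond common to both, C5-C2 at the transition state of channel 1, 1.57 Å, and that bond at the transition state of channel 2, 1.55 Å, are about the same. Between the two carbon-oxygen contacts of the migrating hydroxyl group, C5-O7 at the transition state of channel 2, 1.81 Å, is shorter than C3-O7, 1.91 Å.

How far have the bonds changed at these points? Here bond orders are Wiberg bond orders in the IAO basis, at B3LYP-D3(BJ)/def2-SVP on the data set's geometries. In channel 1, the two forming bonds have made 60% of their change in bond order on average at the transition state of channel 1, and at the transition state of channel 1, C3-O6 is less advanced than C5-C2. In channel 2, the three forming and breaking bonds have made 61% of their change in bond order on average at the transition state of channel 2; C5-C2 is further along than C3-O7 at the transition state of channel 2, and C5-C2 is further along than C5-O7 at the transition state of channel 2. On evenness of the bond changes, the synchronicity at the transition state of channel 1, 0.60, is smaller than that at the transition state of channel 2, 0.84. As to position, the transition state of channel 1 is central, whereas the transition state of channel 2 is late.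

The product sides deserve separate mention: the reaction energy in electronic energy at B3LYP-D3/TZVP in the gas phase (between the molecules of the two sides, each as the data set optimised it on its own) on channel 1, 55.4 kcal/mol, is higher than that on channel 2, 46.8 kcal/mol.

What the calculation shows for the fork itself is limited to the two barriers: channel 1 has the lower barrier of the two channels told here, and the barrier in electronic energy at B3LYP-D3/TZVP in the gas phase (above the reactant as the data set optimised it on its own) of channel 2 lies 7.8 kcal/mol above that of channel 1.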